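Two bonds have to be made in `C[C:5](C)=[N+:7]=[N-:4].c1coc([C:6]#[CH:9])n1>>C[C:5]1(C)[N:7]=[N:4][CH:9]=[C:6]1c1ncco1`: C5-C6 and N4-C9. No link between two atoms is broken outright as drawn. Instead, C5-N7 drops to a single bond and C6-C9 drops to a double bond. C5 is the diazo carbon with its two methyl groups, and N4 is the terminal nitrogen of the same molecule. C6 is the alkyne carbon that bears the oxazole ring, and C9 is the alkyne carbon that carries hydrogen. The labels thus pair C5 with C6 and N4 with C9. The product holds a five-membered ring of C5, N7, N4, C9 and C6, with both methyl groups on C5 and the oxazole ring on C6. The step drawn here, read from left to right, is a 1,3-dipolar cycloaddition of a diazo compound to an alkyne.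

The saddle point of this step and the minima on both sides were optimised at B3LYP-D3(BJ)/def2-SVP, and every other level here is a single point on those geometries. How high does the saddle point lie above the two separated molecules? How far does that number differ from level to level? The setting, unless another is named: electronic energy, B3LYP-D3(BJ)/def2-SVP, the gas phase; a barrier is measured from the separated molecules. Two other levels stand beside this one. B3LYP-D3(BJ)/def2-TZVP comes next, with the same functional and another basis set, and ωB97M-V/def2-TZVP then has that basis set and another functional. For the change of basis set, set against B3LYP-D3(BJ)/def2-SVP, B3LYP-D3(BJ)/def2-TZVP//B3LYP-D3(BJ)/def2-SVP raises the barrier, counted from the separated molecules, by 3.0 kcal/mol, both in electronic energy in the gas phase. For the second single-point level, set against B3LYP-D3(BJ)/def2-SVP, ωB97M-V/def2-TZVP//B3LYP-D3(BJ)/def2-SVP raises the barrier, counted from the separated molecules, by 3.5 kcal/mol, both in electronic energy in the gas phase. What, then, are the barriers themselves? With the saddle point and the minima on both sides kept as optimised at B3LYP-D3(BJ)/def2-SVP, the barrier in electronic energy above the separated molecules in the gas phase comes to 3.2 kcal/mol at B3LYP-D3(BJ)/def2-SVP, 6.2 kcal/mol at B3LYP-D3(BJ)/def2-TZVP and 6.7 kcal/mol at ωB97M-V/def2-TZVP.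

The two ends of the step are `CC(C)=[N+]=[N-]` with `C#Cc1ncco1` on one side and `CC1(C)N=NC=C1c1ncco1` on the other. What energy separates them, taking the levels in the same order? The geometry's own level returns a reaction energy between the separate, relaxed molecules of the two sides, in electronic energy at B3LYP-D3(BJ)/def2-SVP in the gas phase that comes to -63.5 kcal/mol. The single point with the same functional yields a reaction energy between the separate, relaxed molecules of the two sides, in electronic energy at B3LYP-D3(BJ)/def2-TZVP//B3LYP-D3(BJ)/def2-SVP in the gas phase that comes to -58.3 kcal/mol. The third level in the sequence yields a reaction energy between the separate, relaxed molecules of the two sides, in electronic energy at ωB97M-V/def2-TZVP//B3LYP-D3(BJ)/def2-SVP in the gas phase that comes to -66.4 kcal/mol.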